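One step lies in front of me, and I read it as drawn: `N#Cc1cc(C(=O)N2CS(=O)(=O)c3ccccc32)cc([S@:7]([CH2:1][CH:3]=[CH2:5])=[O:4])c1O>>O=C(N1CS(c2c1cccc2)(=O)=O)c1cc(c(c([S:7][O:4][CH2:5][CH:3]=[CH2:1])c1)O)C#N`. The forecaster thought that the bond from sulfur to C1 was weak and long to begin with. It expected C1-S7 to be strongly stretched at the saddle point. The forecaster reasoned that sulfur's large radius and a substantially broken bond would both show in that stretch.

I pause and fix the drawing myself. Read left to right, the step is a [2,3]-sigmatropic shift of an allyl sulfoxide. In the reactant, S7 bears O4, C1 and the aryl ring. In the product, S7 bears O4 and the aryl ring, and O4 bears C5. One bond forms: C5-O4. One bond breaks: C1-S7. The ring also carries a hydroxyl group, a cyano group and an amide carbonyl. I commit to that reading and go back to the forecast.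

The forecaster expected C5-O4 to stay long at the transition state, compared with a normal single bond. It reasoned that oxygen had to approach closely for real overlap. That gave it a limit on the stretch.

The barrier comes next. The forecaster reasoned that simple allyl aryl sulfoxides would rearrange readily. It argued that the cyano group and the amide carbonyl would pull electron density from sulfur. To the forecaster, sulfur would then be a better acceptor of the electron pair. That should lower the barrier slightly. The forecaster also pictured a weak contact between the ortho hydroxyl group and the sulfoxide oxygen. That contact should stabilize the reactant and make O4 less nucleophilic. The forecaster judged that this would raise the barrier by a similar or slightly larger amount. It expected the contact to count particularly in the gas phase, with nothing to screen it.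

Now I turn to the calculation. The source of both geometries and energies is the neural network potential OrbMol v2. I adopt its convention: the measure is gas-phase electronic energy, from the reactant-side minimum.

The breaking bond is my first question. The reactant has C1-S7 at 1.84 Å at the start of the path. The saddle point shows a C1-S7 length of 2.41 Å in the transition structure; the guess of 2.35 Å for C1-S7 proved 0.06 Å too short.

Then I take the forming bond. The product has C5-O4 of length 1.45 Å at the product end. The transition state shows C5-O4 at 2.02 Å in the transition structure; the guess of 2.05 Å for C5-O4 lay 0.03 Å too long.

I want to see how far each bond has changed in that one picture, and the Wiberg bond orders were taken from GFN2-xTB. The two bonds as drawn stand at a bond order of 0.34 for C5-O4 at the saddle and a bond order of 0.36 for C1-S7. The allyl carbons show a bond order of 1.49 for C3-C1 and a bond order of 1.45 for C5-C3. For the sulfur-oxygen link I read a bond order of 1.61 for S7-O4.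

Energies remain. I compare the two sides and find a -0.4 kcal/mol reaction energy from start to end of the path. Now the height of the saddle point. The calculation gives a barrier of 23.1 kcal/mol; the blind forecast of 23.0 kcal/mol for the barrier came out 0.1 kcal/mol too low. The path was traced from one initial conformer. The potential imitates ωB97M-V/def2-TZVPD. The energy of the saddle point was lowered by three tenths of a kcal/mol, to agree with DFT on similar steps. The gas-phase reaction energy does not settle the direction: in solution an allylic sulfoxide is usually more stable than its sulfenate, though less so with an electron-poor ring on sulfur.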